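What happens to the bonds in this step, and what margin should I keep on a further step of its kind?

Three bonds have to change in `C[N+:4](C)([O-:6])[CH2:2][CH2:8]C(F)(F)F>>C[N:4](C)[OH:6].FC(F)(F)[CH:8]=[CH2:2]`: H8-O6 forms, while H8-C8 and C2-N4 break. The step drawn here, read from left to right, is a Cope elimination.

Start with the left side, which holds one molecule, an amine oxide. N4 carries a positive formal charge and is bonded to two methyl groups, to O6 and to C2. O6 carries a negative formal charge and has N4 as its sole partner. C2 is a methylene carbon joined to N4 and to C8. C8 is a methylene carbon as well: it bears H8, a second hydrogen and the trifluoromethyl group.

The right side holds two separate molecules. One is dimethylhydroxylamine, in which N4 and O6 have no formal charge and the former H8 is bonded to O6. H8 passes from C8 to O6. The other is trifluoropropene, an alkene in which C8-C2 rises to a double bond. In it, C8 bears the trifluoromethyl group and one hydrogen, and C2 is a terminal methylene carbon.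

Electronic energies in the gas phase are used throughout; both levels are run on one set of geometries, from B3LYP-D3(BJ)/def2-SVP; a reaction energy is the difference between the separate, relaxed molecules of the two sides. This step's reaction energy is 11.0 kcal/mol at M06-2X/def2-TZVP and 10.2 kcal/mol at ωB97M-V/def2-TZVP: the reaction energy shifts by -0.8 kcal/mol. Within the class, over 61 counted steps, the median shift is -0.4 kcal/mol, with eight of ten between -0.8 kcal/mol and 0.0 kcal/mol; this step, one of those counted, lies at the lower end of that span. As to a further step of the class, the reaction energy at ωB97M-V/def2-TZVP is estimated as the one at M06-2X/def2-TZVP less 0.4 kcal/mol, give or take 0.4 kcal/mol (how far the span above reaches from its median); such a margin covers the move from one level to the other and says nothing of the error left at the second. Applied to this step, the rule turns 11.0 kcal/mol into 10.6 kcal/mol (less 0.4 kcal/mol); at ωB97M-V/def2-TZVP the calculation gives 10.2 kcal/mol, 0.4 kcal/mol away, inside the margin.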